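How high is the barrier of the step below, and by how much does that number differ from one level of theory to another?

In `O=[C:3]1[CH:2]=[CH:5][C@:1]1(F)Cc1ccccc1>>O=[C:3]=[CH:2]/[CH:5]=[C:1](\F)Cc1ccccc1`, the ring carbon C1 carries a fluorine atom and a benzyl group, its neighbour C3 carries the carbonyl oxygen, and C2 and C5 are the two alkene carbons of the ring, each with one hydrogen. The four-membered ring as drawn holds C1, C2, C3 and C5. C3-C1 breaks. C3-C2 rises to a double bond, C5-C1 rises to a double bond, and C2-C5 drops to a single bond. The fluorine and the benzyl group stay on C1, and the oxygen stays on C3, which ends up with double bonds to both oxygen and C2. As drawn, from left to right, this step is an electrocyclic ring opening of a cyclobutenone to a vinylketene.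

The saddle point and the minima on both sides were optimised at B3LYP-D3(BJ)/def2-SVP, and every other level here is a single point on those geometries. Unless something else is named, an energy here is an electronic energy at B3LYP-D3(BJ)/def2-SVP in the gas phase, and a barrier is counted from the reactant at its lowest located minimum. What does each of the other levels do to the barrier? What does the barrier come to at each, and what becomes of the reaction energy?

Start with the basis set alone: going from B3LYP-D3(BJ)/def2-SVP to B3LYP-D3(BJ)/def2-TZVP//B3LYP-D3(BJ)/def2-SVP, in electronic energy in the gas phase, moves the barrier, counted from the reactant at its lowest located minimum, by 0.4 kcal/mol, which counts as about the same. The next level differs from the geometry's own in functional and in basis set: going from B3LYP-D3(BJ)/def2-SVP to PBE0-D3(BJ)/def2-TZVP//B3LYP-D3(BJ)/def2-SVP, in electronic energy in the gas phase, raises the barrier, counted from the reactant at its lowest located minimum, by 2.4 kcal/mol. The third level again has a functional and a basis set of its own: going from B3LYP-D3(BJ)/def2-SVP to ωB97X-D/6-311+G(d,p)//B3LYP-D3(BJ)/def2-SVP, in electronic energy in the gas phase, raises the barrier, counted from the reactant at its lowest located minimum, by 5.5 kcal/mol.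

Now the barriers themselves, in the same order of levels, starting from the geometry's own. Passing the saddle point costs a 34.4 kcal/mol barrier in electronic energy above the reactant at its lowest located minimum at B3LYP-D3(BJ)/def2-SVP in the gas phase. With the basis set changed, the same saddle point carries a 34.0 kcal/mol barrier in electronic energy above the reactant at its lowest located minimum at B3LYP-D3(BJ)/def2-TZVP//B3LYP-D3(BJ)/def2-SVP in the gas phase. The single point at the next level gives a 36.8 kcal/mol barrier in electronic energy above the reactant at its lowest located minimum at PBE0-D3(BJ)/def2-TZVP//B3LYP-D3(BJ)/def2-SVP in the gas phase. For the third of these levels the calculation has a 39.9 kcal/mol barrier in electronic energy above the reactant at its lowest located minimum at ωB97X-D/6-311+G(d,p)//B3LYP-D3(BJ)/def2-SVP in the gas phase.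

Last comes the energy of `O=C=C/C=C(\F)Cc1ccccc1` against `O=C1C=C[C@]1(F)Cc1ccccc1`, taken in the same order of levels. The geometry's own level has a reaction energy of -8.7 kcal/mol in electronic energy between the separate, relaxed molecules of the two sides at B3LYP-D3(BJ)/def2-SVP in the gas phase. Next stands a reaction energy of -9.8 kcal/mol in electronic energy between the separate, relaxed molecules of the two sides at B3LYP-D3(BJ)/def2-TZVP//B3LYP-D3(BJ)/def2-SVP in the gas phase. Then come a reaction energy of -5.3 kcal/mol in electronic energy between the separate, relaxed molecules of the two sides at PBE0-D3(BJ)/def2-TZVP//B3LYP-D3(BJ)/def2-SVP in the gas phase and a reaction energy of -4.0 kcal/mol in electronic energy between the separate, relaxed molecules of the two sides at ωB97X-D/6-311+G(d,p)//B3LYP-D3(BJ)/def2-SVP in the gas phase.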